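The bonds that have to be made and broken are named by the atom labels of the reaction as drawn: `CC(C)(C)OC(=O)[C:6]1=[CH:2][CH2:8][S:1](=O)(=O)[CH2:4]1>>CC(C)(C)OC(=O)[C:6]([CH:2]=[CH2:8])=[CH2:4].O=[S:1]=O`. The reactant `CC(C)(C)OC(=O)C1=CCS(=O)(=O)C1` is a five-membered ring of one sulfur and four carbons, with one carbon-carbon double bond in the ring and two oxygens on the sulfur. The products are the diene `C=CC(=C)C(=O)OC(C)(C)C` and sulfur dioxide, `O=S=O`. As drawn, from left to right, this step is a cheletropic loss of sulfur dioxide from a 3-sulfolene to a diene. One molecule on the left gives two on the right.

Going round the ring from the sulfur, S1 is bonded to C4, C4 to C6, C6 to C2, C2 to C8, and C8 back to S1. The ring double bond joins C6 and C2. Two bonds break: C8-S1 and C4-S1. These are the two bonds that tie S1 to carbon, and S1 leaves with its two oxygens still on it. No bond forms between atoms that are apart in the reactant. The three remaining changes are changes of order within the carbon chain C4, C6, C2, C8. C8-C2 rises to a double bond. C6-C4 rises to a double bond. C2-C6 drops to a single bond. The four carbons of the ring stay linked as a chain, and that chain is the diene of the product, with methylene ends at C4 and C8.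

C6 carries the tert-butyl ester group, attached through its carbonyl carbon, and bears no hydrogen. C2 carries one hydrogen. C4 and C8 are methylene carbons, each with two hydrogens, and each is bonded to S1 in the reactant. The two breaking bonds therefore have different surroundings: C4 stands right next to the carbon with the ester group, whereas C8 stands next to C2 and two bonds from C6. The ester group stays on C6, so in the diene it sits on an inner carbon, at the C6-C4 double bond and one bond from C2. None of the bonds within the ester group stands among the five that change.

Energies are electronic, at B3LYP-D3(BJ)/def2-SVP in the gas phase, counted from the minimum at the reactant end of the path; how far a bond has come means the share made of its change in Wiberg bond order between the path's two ends. 19.4 kcal/mol is the barrier, +0.3 kcal/mol the reaction energy. The saddle point in numbers: C8-S1 2.44 Å (bond order 0.28) and C4-S1 2.21 Å (bond order 0.41). There the two breaking bonds have come 55% of their way on the mean; in its class, 408 steps computed alike, the median is 54% and eight of ten lie between 50% and 58%: this step lies inside that span. Up to a reaction energy of +1.1 kcal/mol, their median, these steps make up the half with the lower reaction energies, with saddle points at a median of 54%; the other half at 55%: within a point of each other: in this class the two halves do not part; this step is of the half with the lower reaction energies. Its class beside two others computed alike, in the order of their median reaction energies; each gives that median and the median of how far the bonds have come at the saddle points: 3,848 steps of the kind a Diels-Alder reaction: -34.9 kcal/mol, 35%; 94 steps of the kind a six-electron ring closure of a dienylketene to a cyclohexa-2,4-dienone: -28.2 kcal/mol, 28%; this step's own class, 408 steps: +1.1 kcal/mol, 54%. Within 4 points of the median of this step's class: there lie eight of ten or more of its steps, and so much a next step of the class has to allow for. Oxidised sulfur needs a larger basis than def2-SVP. On the same geometries the more reliable ωB97M-V/def2-TZVP gives this step a barrier of 33.6 kcal/mol. For steps of this kind ωB97M-V/def2-TZVP puts the reaction energy about 13 kcal/mol higher than B3LYP-D3(BJ)/def2-SVP does, which would make it about +13 kcal/mol for this step. At ωB97M-V/def2-TZVP the median reaction energy for this step's class would be about +14 kcal/mol in place of +1.1 kcal/mol.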